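Which bonds have to be made, and which have to go, in `Cl/[CH:3]=[CH:1]/[CH:2]=[CH2:9].c1cc(C[CH:4]=[O:7])ccn1>>Cl[C@H:3]1[CH:1]=[CH:2][CH2:9][C@@H:4](Cc2ccncc2)[O:7]1`? C9-C4 forms and C3-O7 forms, and these two new bonds close the ring of the product. No bond breaks in the drawing, yet the bonds already there cannot stay as they are. C4-O7 drops to a single bond. C9-C2 drops to a single bond, C1-C3 drops to a single bond as well, and C2-C1 rises to a double bond. C3 keeps its chlorine, and C4 keeps the methylene link to the pyridine ring.

As drawn, from left to right, this step is a hetero-Diels-Alder reaction of a diene with a heterodienophile.

A sceptic asks next where any energy for this step comes from. The saddle point and the minima on both sides were optimised at B3LYP-D3(BJ)/def2-SVP, and the other levels below are single points on those structures. At the saddle point the reacting atoms form a ring of six atoms, and the shape is endo.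

Two questions stay open. How high is the barrier at each level, and how far apart do the levels put it? And what reaction energy does each level give?

Energies are given in electronic energy at B3LYP-D3(BJ)/def2-SVP in the gas phase and a barrier is counted from the separated molecules, unless something else is named.

How high is the saddle point, then? The calculation finds a 15.4 kcal/mol barrier at B3LYP-D3(BJ)/def2-SVP in the gas phase, in electronic energy, above the separated molecules. And what separates the two ends of the step? Between them lies a reaction energy of -32.0 kcal/mol at B3LYP-D3(BJ)/def2-SVP in the gas phase, in electronic energy, between the separate, relaxed molecules of the two sides.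

Can that barrier be quoted with no level attached? To test this, take the single points in turn. The first of them brings a 20.0 kcal/mol barrier at M06-2X/6-311+G(d,p)//B3LYP-D3(BJ)/def2-SVP in the gas phase, in electronic energy, above the separated molecules. The ends of the step come out with a reaction energy of -32.3 kcal/mol at M06-2X/6-311+G(d,p)//B3LYP-D3(BJ)/def2-SVP in the gas phase, in electronic energy, between the separate, relaxed molecules of the two sides. How far does this barrier lie from the one on the optimised structures? Set against B3LYP-D3(BJ)/def2-SVP, M06-2X/6-311+G(d,p)//B3LYP-D3(BJ)/def2-SVP raises the barrier, counted from the separated molecules, by 4.6 kcal/mol; both barriers are in electronic energy in the gas phase.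

Is the gap the same at the remaining level? That single point brings a 20.7 kcal/mol barrier at ωB97X-D/6-311+G(d,p)//B3LYP-D3(BJ)/def2-SVP in the gas phase, in electronic energy, above the separated molecules. For the two ends of the step it yields a reaction energy of -30.7 kcal/mol at ωB97X-D/6-311+G(d,p)//B3LYP-D3(BJ)/def2-SVP in the gas phase, in electronic energy, between the separate, relaxed molecules of the two sides. And the gap to the barrier on the optimised structures? Set against B3LYP-D3(BJ)/def2-SVP, ωB97X-D/6-311+G(d,p)//B3LYP-D3(BJ)/def2-SVP raises the barrier, counted from the separated molecules, by 5.3 kcal/mol; both barriers are in electronic energy in the gas phase.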